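What can be said about this barrier before anything is computed for this molecule? A sceptic starts with what the drawings give. The reactant is `N[C@@H:4]([CH2:5]O)[CH2:6][O:1]O`, the product `N[C@H:4]([O:1]O)[CH2:6][CH2:5]O`. In the reactant C4 carries the amino group, the methylene C5 with its hydroxyl group, and the methylene C6, which holds the hydroperoxy group through O1. In the product O1 sits on C4, and C5 is attached to C6. Reading the change bond by bond: C6-C5 forms, C4-O1 forms, C4-C5 breaks, C6-O1 breaks. The four reacting atoms C4, C5, C6 and O1 make a ring of four atoms at the transition state, and two groups on neighbouring carbons trade places.

Which reactions may be asked for help, and on what ground?

What makes these reactions one class: C6-C5 and C4-O1 form, and C4-C5 and C6-O1 break; one reactant molecule; the RGD1 data set, computed anew at B3LYP-D3(BJ)/def2-SVP. Nothing else is shared by rule. The numbers of the class are counted over the 57 reactions of this class from the RGD1 data set that we have computed anew, each with a path of our own that joins its two ends.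

Before a height can be quoted, the convention has to be fixed: energies are given in electronic energy at ωB97M-V/def2-TZVP//B3LYP-D3(BJ)/def2-SVP in the gas phase, unless something else is named, and a barrier is counted from the minimum at the reactant end of the path. How high do these relatives lie? Counted over them, the calculations yield a median barrier of the class of 86.7 kcal/mol in electronic energy above the minimum at the reactant end of the path. And where does the bottom end of the spread lie? There stands a 10th-percentile barrier of the class of 81.9 kcal/mol. How do their two ends compare in energy? The count returns a median reaction energy of the class of -4.1 kcal/mol in electronic energy.

What does that amount to for the present molecule? Here the class card's estimate of 86.7 kcal/mol for the barrier in electronic energy above the minimum at the reactant end of the path at ωB97M-V/def2-TZVP//B3LYP-D3(BJ)/def2-SVP in the gas phase, made without this reaction, came out 3.3 kcal/mol too high. How good is such a procedure when it is tested on its own set? The test leaves a mean absolute error of 4.1 kcal/mol for the card's own estimate of the barrier in electronic energy (the median of the other members), each member left out in turn.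

What does this reaction's own path show? Its saddle point brings an 83.4 kcal/mol barrier in electronic energy above the minimum at the reactant end of the path at ωB97M-V/def2-TZVP//B3LYP-D3(BJ)/def2-SVP in the gas phase. Across the whole step the calculation finds a reaction energy of -7.1 kcal/mol in electronic energy between the minima at the two ends of the path at ωB97M-V/def2-TZVP//B3LYP-D3(BJ)/def2-SVP in the gas phase.

Can lengths be borrowed in the same way? For the new carbon-oxygen contact the set has a median C4-O1 length of 2.38 Å at the transition states of the class and a 10th-percentile C4-O1 length of 1.96 Å; for the new carbon-carbon contact it has a 90th-percentile C6-C5 length of 2.33 Å. Carried over to the forming bonds of this molecule, the class card's estimate of 2.16 Å for C6-C5 at the transition state, made without this reaction, came out 0.10 Å too long, and the class card's estimate of 2.38 Å for C4-O1 at the transition state, made without this reaction, came out 0.09 Å too short. For the breaking bonds, the class card's estimate of 2.23 Å for C4-C5 at the transition state, made without this reaction, came out 0.02 Å too long, and the class card's estimate of 2.18 Å for C6-O1 at the transition state, made without this reaction, came out 0.07 Å too long. The optimised saddle point itself has 2.06 Å for C6-C5 and 2.47 Å for C4-O1 and 2.21 Å for C4-C5 and 2.11 Å for C6-O1 at the transition state.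

Lengths of unlike bonds do not tell progress by themselves, and a common measure is needed: the bond orders are of Wiberg's kind, in the IAO basis, at B3LYP-D3(BJ)/def2-SVP. Which of the two forming bonds has come further? By that measure, at the transition state, C4-O1 is less advanced than C6-C5. How do the breaking bonds stand against the forming carbon-carbon bond? The bond orders say that at the transition state, C4-C5 is further along than C6-C5, and at the transition state, C6-O1 is further along than C6-C5. Where along the path does the saddle point lie? By the same analysis, the transition state is central.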